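In `O=[S@@:7](c1ccc(F)cc1)[O:5][CH2:4][CH:8]=[CH2:1]>>O=[S@:7](c1ccc(F)cc1)([CH2:1][CH:8]=[CH2:4])=[O:5]`, the sulfur atom S7 carries a para-fluorophenyl ring, a doubly bonded oxygen and the singly bonded O5, and O5 carries an allyl chain through its methylene carbon C4. As drawn, from left to right, this step is a [2,3] rearrangement of an allyl sulfinate to an allyl sulfone. C4 is joined to the methine carbon C8, and C8 is joined by a double bond to the terminal methylene carbon C1. S7, O5, C4, C8 and C1 are the reacting atoms, and at the saddle point they form a ring of five atoms. The carbon-oxygen bond C4-O5 breaks, and a new bond C1-S7 forms between the terminal carbon and sulfur. C1-C8 drops to a single bond, C8-C4 rises to a double bond, and O5-S7 rises to a double bond. In the product `[CH2:4]=[CH:8][CH2:1][S:7](=O)(=[O:5])c1ccc(F)cc1`, S7 is bonded to C1 and to two doubly bonded oxygens, and C4 is the terminal methylene carbon of an allyl chain attached to sulfur through C1. B3LYP-D3(BJ)/def2-SVP, gas phase, for energies, geometries and harmonic frequencies alike; in this class one molecule passes through the saddle point, and both barriers count from the reactant at its lowest located minimum. Vibrations keep half a quantum each even at absolute zero: the zero-point energy; its change on the way to the saddle point goes into the barrier. -1.0 kcal/mol: that is the correction of this step, whose barrier is 36.3 kcal/mol in electronic energy and 35.3 kcal/mol with zero-point energy. 48 steps of the class are counted: their median correction is -1.1 kcal/mol, and four of five run from -1.4 kcal/mol to -0.9 kcal/mol; this step's correction lies inside that range. With 1.1 kcal/mol taken off, the electronic barrier met the barrier with zero-point energy within 0.3 kcal/mol in at least four of five counted steps; the same serves for a further step of the class. Here: 35.2 kcal/mol with the median correction, 35.3 kcal/mol by the calculation: 0.1 kcal/mol apart, inside the margin.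

How often such an estimate holds was counted on some computed cases of the class; for further cases it may hold less often.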